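Two bonds have to be made in `C[C:5](C)=[S+:1][O-:3].C[C:4]#[C:8]C1CCC1>>C[C:5]1(C)[S:1][O:3][C:8](C2CCC2)=[C:4]1C`: C5-C4 and O3-C8. I look for a bond that has to be broken outright and find none in the drawing. C5-S1 is a double bond on the left, and it drops to a single bond. C4-C8 is a triple bond on the left and a double bond on the right. S1-O3 is drawn single on both sides. I note that and move on.

Now the two partners. In `C[C:5](C)=[S+:1][O-:3]`, C5 carries two methyl groups and is joined to S1. S1 carries the positive formal charge and O3 carries the negative one. So C5 and O3 are the two ends of the chain C5, S1, O3. In `C[C:4]#[C:8]C1CCC1`, C4 carries a methyl group and C8 carries a four-membered carbon ring. C5 has to reach C4, and O3 has to reach C8. That closes a ring. I walk around it in `C[C:4]1=[C:8](C2CCC2)[O:3][S:1][C:5]1(C)C`: C5, S1, O3, C8, C4. I count five atoms. C5 keeps its two methyl groups, and S1 and O3 carry no formal charge there.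

The step drawn here, read from left to right, is a 1,3-dipolar cycloaddition of a sulfine (a thiocarbonyl oxide) to an alkyne.

I have the structures. Now I fix what my numbers will mean. Unless something else is named, an energy here is an electronic energy at B3LYP-D3(BJ)/def2-SVP in the gas phase, and a barrier is counted from the complex of the two partners. By bond order is meant the Wiberg bond order in the IAO basis, by charge the IAO charge.

Where on the path does the transition state lie? The transition state lies at 37% of the stretch of the path in which the bonds change. What do C5-C4 and O3-C8 look like at that spot? At 37% of the stretch of the path in which the bonds change the electronic energy at B3LYP-D3(BJ)/def2-SVP in the gas phase is 23.7 kcal/mol above the complex of the two partners, with C5-C4 at 2.24 Å (bond order 0.34), O3-C8 at 2.18 Å (0.28).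

How high is the barrier? It comes out as a 23.7 kcal/mol barrier in electronic energy above the complex of the two partners at B3LYP-D3(BJ)/def2-SVP in the gas phase. The same structure carries a 30.9 kcal/mol barrier in electronic energy above the complex of the two partners at ωB97M-V/def2-TZVP//B3LYP-D3(BJ)/def2-SVP in the gas phase.

How far have the two forming bonds moved at the transition state? The two forming bonds have made 31% of their change in bond order at the transition state, on average: by that measure (under 40% early, over 60% late) it is early; where it lies on the way, in per cent of the stretch, is another measure.

I commit to that and keep walking along the path. Along the path the bonds change in one stage.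

Now I return to C5-C4 and O3-C8 at the next point I pick. At 96% of the stretch of the path in which the bonds change the electronic energy at B3LYP-D3(BJ)/def2-SVP in the gas phase is 26.8 kcal/mol below the complex of the two partners, with C5-C4 at 1.60 Å (bond order 0.94), O3-C8 at 1.46 Å (0.96). At 96% of that stretch the path is not yet at its end: the energy there lies 19.2 kcal/mol above the minimum at the product end of the path. The step carries a reaction energy of -46.0 kcal/mol in electronic energy between the minima at the two ends of the path at B3LYP-D3(BJ)/def2-SVP in the gas phase. Oxidised sulfur needs a larger basis than def2-SVP. On the same geometries the more reliable ωB97M-V/def2-TZVP gives this step a reaction energy of -38.7 kcal/mol.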